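How high is the barrier when this thiolate meets the chlorine-bearing carbon of the substrate, and how long are the two changing bonds at the transition state?

Let us begin with what the forecaster had in hand: the structures, the bonds that change, the level and the medium. It had no number from the calculation, neither an energy nor a length. Here is the reaction as drawn: `COc1ccc(C2=NN(C(=O)[CH2:6][Cl:9])[C@H](c3cc(OC)c(OC)c(OC)c3)C2)c2c1C=CC(C)(C)O2.COC(=O)C[S-:3]>>COC(=O)C[S:3][CH2:6]C(=O)N1N=C(c2ccc(OC)c3c2OC(C)(C)C=C3)C[C@H]1c1cc(OC)c(OC)c(OC)c1.[Cl-:9]`. As drawn, from left to right, this step is a displacement of chloride from a chloroacetamide by a thiolate.

Look at the left side. The substrate holds a ring of five atoms with two adjacent nitrogens. One of these nitrogens carries a carbonyl group, and the carbonyl carbon is bonded to C6, which bears Cl9. The thioglycolate thiolate is a methyl ester whose sulfur, S3, carries the negative charge. On the right side S3 is bonded to C6, and Cl9 stands alone as chloride. So C6-S3 forms and C6-Cl9 breaks.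

What can someone reason from this much? The forecaster reasoned that the sulfur would attack C6 opposite Cl9. It reasoned that the neighbouring carbonyl should strongly assist the reaction, since its low-lying antibonding orbital would mix with that of the breaking bond and spread the negative charge. The forecaster thought the soft, polarisable thiolate would suit this carbon. The forecaster assumed that the two partners would first hold on to each other, and it expected this attraction to add to the barrier. The forecaster inferred one figure for the barrier from these points. It expected a transition state on the early side, with C6-Cl9 stretched and C6-S3 long against the product. The forecaster guessed a length for each of the two bonds.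

Now to the calculation. In place of DFT stands OrbMol v2, a neural network potential whose teacher was ωB97M-V/def2-TZVPD; only one starting conformer was followed. Unless the sentence names something else, read every energy as electronic energy from OrbMol v2 in the gas phase and every barrier as measured from the complex of the two partners.

For the height of the climb, the calculation reports a barrier that comes to 6.9 kcal/mol. The blind forecast of 9.0 kcal/mol for the barrier turned out 2.1 kcal/mol too high.

Turn now to the saddle point itself. The bond orders are of Wiberg's kind from GFN2-xTB and the charges are GFN2-xTB charges, on the potential's geometries. Around C6 the optimised structure shows an angle S3-C6-Cl9 of 176° at the transition state. For the two changing bonds the calculation assigns a C6-S3 bond order of 0.37 at the transition state and a C6-Cl9 bond order of 0.49.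

Now the lengths. On the sulfur side, the optimised structures have C6-S3 at 1.82 Å at the product end of the path and C6-S3 at 2.46 Å at the transition state. The forecast of 2.50 Å for C6-S3 turned out 0.04 Å too long, which counts as a hit. On the chlorine side, the geometries give C6-Cl9 at 1.83 Å at the reactant end of the path and C6-Cl9 at 2.20 Å at the transition state. The forecast of 2.25 Å for C6-Cl9 turned out 0.05 Å too long, which counts as a hit.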